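`C[C:3]1=[CH:2][CH2:8][S:4](=O)(=O)[CH2:9][CH:7]=[C:5]1c1ccccn1`

C8-S4 and C9-S4 are the two bonds to break in `C[C:3]1=[CH:2][CH2:8][S:4](=O)(=O)[CH2:9][CH:7]=[C:5]1c1ccccn1>>C/[C:3]([CH:2]=[CH2:8])=[C:5](\c1ccccn1)[CH:7]=[CH2:9].O=[S:4]=O`, and no bond forms between atoms that were unbonded.

As drawn, from left to right, this step is a cheletropic loss of sulfur dioxide from a 2,7-dihydrothiepine 1,1-dioxide to a hexa-1,3,5-triene whose middle double bond is cis along the chain. In the triene that forms, the chain runs cis through the middle double bond, so the two other groups on that bond, one of them a methyl group, stand cis to each other; whether the bond is labelled E or Z depends only on the priority ranks of its groups.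

The reactant is a seven-membered ring closed through one sulfur atom, S4, which carries two oxygen atoms and is bonded to the two methylene carbons C8 and C9. C8 is attached to C2, the end of the C2-C3 double bond that bears one hydrogen. C9 is attached to C7, the end of the C5-C7 double bond that bears one hydrogen. C3 and C5 are joined to each other by a single bond in the ring. C3 carries a methyl group. C5 carries a pyridine ring, attached through the carbon next to the ring nitrogen. C8-S4 and C9-S4 both break in the same step, and S4 leaves with its two oxygen atoms as sulfur dioxide. In the open chain that remains, C8 and C9 are methylene carbons free of sulfur. C8-C2 and C7-C9 each rise to a double bond. C3-C5 rises to a double bond, with the methyl group on C3 and the pyridine ring on C5. C2-C3 and C5-C7 each drop to a single bond.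

Geometries from B3LYP-D3(BJ)/def2-SVP; on them electronic energies in the gas phase, barriers from the reactant at its lowest located minimum. +1.7 kcal/mol: by so much this step's barrier moves from B3LYP/def2-SVP, 21.7 kcal/mol, to B3LYP-D3(BJ)/def2-SVP, 23.4 kcal/mol. Over 109 steps of the class, computed alike, that change has a median of +1.6 kcal/mol; its middle eight tenths run from +0.8 kcal/mol to +1.8 kcal/mol: this step lies inside that span. What carries over to a next step computed alike is the barrier at B3LYP/def2-SVP plus the class's median, with an allowance of 0.8 kcal/mol, as an estimate of the barrier at B3LYP-D3(BJ)/def2-SVP: it held in eight of ten or more of these steps. This step's own two misses: 1.7 kcal/mol with nothing added, 0.1 kcal/mol with the median added (23.3 kcal/mol against 23.4 kcal/mol); the second is within the allowance. The 109 steps counted include this step. With the geometries unchanged, a better level, ωB97M-V/def2-TZVP, gives this step a barrier of 40.4 kcal/mol.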